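`Fc1cccc(/[CH:8]=[CH:4]/[CH2:5][N:3]=[N+:2]=[N-:6])c1`

The bonds N6-C8, to be made, and N3-C5, to be broken, are read off the labels of `Fc1cccc(/[CH:8]=[CH:4]/[CH2:5][N:3]=[N+:2]=[N-:6])c1>>Fc1cccc([C@@H:8]([N:6]=[N+:2]=[N-:3])[CH:4]=[CH2:5])c1`. The step drawn here, read from left to right, is a [3,3]-sigmatropic shift of an allylic azide (Winstein rearrangement). The reactant is a chain of three carbons with an azide at one end and an aryl ring at the other. That ring is a benzene ring attached at C8, with fluorine meta to the chain. C8 and C4 share a double bond, trans as drawn, and C4 is joined to the methylene carbon C5. C5 carries the azide through N3; the nitrogens run N3, N2, N6, with the formal positive charge on N2 and the formal negative charge on the terminal N6. N6 forms the new bond to C8, and N3-C5 breaks. C4-C8 drops to a single bond and C5-C4 rises to a double bond. In the product, C8 is a stereocentre bearing hydrogen, the aryl ring, N6 and C4; C5 is the terminal methylene of a vinyl group; N3 is the terminal nitrogen with the formal negative charge. The two barriers told here count from the reactant at its lowest located minimum; in this class one molecule passes through the saddle point; all at B3LYP-D3(BJ)/def2-SVP in the gas phase, the geometries and harmonic frequencies too. At absolute zero the vibrations still hold energy, the zero-point energy; its change up to the saddle point corrects the electronic barrier. In electronic energy the barrier is 25.5 kcal/mol, with zero-point energy 24.1 kcal/mol: this step's correction comes to -1.4 kcal/mol. Four in five of 71 counted steps of the class show a correction from -1.6 kcal/mol to -1.1 kcal/mol, median -1.4 kcal/mol; this step's correction lies inside that range. With only the electronic barrier of a further step in hand: take off 1.4 kcal/mol, keep 0.3 kcal/mol as margin; at least four of five counted steps lay inside. Here: 25.5 kcal/mol less 1.4 kcal/mol leaves 24.1 kcal/mol, against 24.1 kcal/mol computed: 0.0 kcal/mol apart, inside the margin.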